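The case is a five-membered ring, `C[CH:1]1[C:5](N)=[N+:4]=[C-:7][CH2:6]1`, that opens to an open-chain product, `C/[CH:1]=[C:5](\N)[N:4]=[C:7]=[CH2:6]`. Read as drawn, the ring runs C1, C5, N4, C7, C6 and back to C1. C1 is a ring carbon that bears a methyl group and one hydrogen. Its neighbour C5 bears an amino group and is drawn with a double bond to N4, which carries the formal positive charge. N4 is in turn drawn with a double bond to C7, the atom with the formal negative charge, and C7 has no substituent outside the ring. C6 is a methylene group that joins C7 to C1.

In the product the ring is gone. C1-C6 breaks, and this is the only bond of the ring that is cut. C6-C7 rises to a double bond, so that C6 becomes a terminal methylene end of a cumulated chain through C7 to N4. C5-C1 rises to a double bond, with the methyl group on one end of it and the amino group on the other. C5-N4 drops to a single bond and is then the link between the two unsaturated parts. All five reacting atoms belong to the ring itself, so the transition state is a ring of five atoms.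

The drawings leave several things open. How high is the barrier to this ring opening? Where on the path does the transition state lie? Do the bond changes come in one sweep or in separate stages? How long is C1-C6 at a given point of the path, and what is left of it near the product end?

Two conventions are needed for what comes next. For the energies, barriers are counted from the minimum at the reactant end of the path; unless something else is named they are given in electronic energy, in the gas phase, at B3LYP-D3(BJ)/def2-SVP. For the bonding, bond orders are Wiberg bond orders in the IAO basis.

The bond to watch from the reactant end is the one that is cut. The calculation finds that 27% into the stretch of the path in which the bonds change, the electronic energy at B3LYP-D3(BJ)/def2-SVP in the gas phase stands at 16.5 kcal/mol above the minimum at the reactant end of the path; C1-C6 is 1.88 Å long (bond order 0.75).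

The next thing to look at is the top of the profile. According to the calculation, the transition state comes at 53% of the stretch of the path in which the bonds change, and judged by how far the bond changes have come, the transition state is central. For the ring opening the calculation gives a barrier of 22.3 kcal/mol in electronic energy above the minimum at the reactant end of the path at B3LYP-D3(BJ)/def2-SVP in the gas phase. The single-point refinement on the same geometries gives a barrier of 29.9 kcal/mol in electronic energy above the minimum at the reactant end of the path at ωB97M-V/def2-TZVP//B3LYP-D3(BJ)/def2-SVP in the gas phase.

As for the course of the cleavage, the calculation finds that C1-C6 reaches half of its change at 48% of the stretch of the path in which the bonds change. On the question of stages, along the path the bonds change in one stage.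

What remains is the product side of the path, where the matter of interest is the contact that is left between C1 and C6. There the calculation finds that 94% into the stretch of the path in which the bonds change, the electronic energy at B3LYP-D3(BJ)/def2-SVP in the gas phase stands at 12.2 kcal/mol above the minimum at the reactant end of the path; C1-C6 is 2.58 Å long (bond order 0.07).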